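What does this pair of molecules do, and what barrier does the step have?

Start with what sits on the reacting atoms in `C[N-:5][N+:8]#[C:4]C(F)(F)F.C1CC[C:1](=[O:9])C1>>C[N:5]1[N:8]=[C:4](C(F)(F)F)[O:9][C:1]12CCCC2`. As drawn, from left to right, this step is a 1,3-dipolar cycloaddition of a nitrile imine to a carbonyl group. In the nitrile imine, N5 carries a methyl group and the formal negative charge. N8, next to it, carries the formal positive charge and is triple-bonded to C4, and C4 carries a trifluoromethyl group. The partner is cyclopentanone, a five-membered carbocycle whose carbonyl carbon C1 is double-bonded to O9 and has a ring methylene group on either side. Two bonds form: C4-O9 and N5-C1. C4-N8 drops to a double bond, and O9-C1 drops to a single bond. The formal charges on N5 and N8 are gone in the product. Its new five-membered ring runs through N5, N8, C4, O9 and C1, and C1 is the one atom that this ring shares with the carbocycle.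

One level serves throughout, B3LYP-D3(BJ)/def2-SVP, and the energies are electronic; the zero of every barrier is the separated molecules; the structures are the gas-phase ones throughout, and a solvent model is laid on them in single-point calculations. This step has a barrier of 5.2 kcal/mol in the gas phase and one of 7.2 kcal/mol in a conductor-like polarizable continuum model of toluene, and the shift is +2.0 kcal/mol. Looking at all 54 counted steps of this class, the median of the shifts is +1.6 kcal/mol, and +1.0 kcal/mol to +2.1 kcal/mol is the span of eight in ten; this step, itself counted, lies within that span. As for a further step of this class, to get the barrier in the conductor-like model of toluene, add 1.6 kcal/mol to the one in the gas phase; the margin that goes with the estimate is 0.6 kcal/mol, the farthest that the span runs from its median; the margin speaks of the shift alone and leaves open whether the continuum model is right. This step's barrier by the rule is 5.2 kcal/mol plus 1.6 kcal/mol, which is 6.8 kcal/mol; computed in the conductor-like model of toluene, the barrier is 7.2 kcal/mol, so that 0.4 kcal/mol lies between the two, inside the margin; had nothing been added, 2.0 kcal/mol would lie between the two.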